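`C=C/[CH:2]=[C:3](c1cccc(Cl)c1)\[CH:8]=[CH:6]/[CH3:1]>>C=C[CH2:2]/[C:3](c1cccc(Cl)c1)=[CH:8]\[CH:6]=[CH2:1]`

`C=C/[CH:2]=[C:3](CC)\[CH:8]=[CH:6]/[CH3:1]>>C=C[CH2:2]/[C:3](CC)=[CH:8]\[CH:6]=[CH2:1]`

The two reactions shown share their class: either one, taken from left to right as drawn, is a [1,5]-sigmatropic hydrogen shift.

Both reactions share one open chain of seven carbon atoms, running from an unlabelled vinyl end through C2, C3, C8 and C6 to C1, with one substituent on C3. On the left-hand side of each reaction stands a triene: C2 is double-bonded to C3, C8 is double-bonded to C6, and C1 is a methyl carbon carrying H1. On the right-hand side stands an isomer in which C2 is a methylene carbon between the vinyl group and C3, and C1 is a methylene end. The C2-H1 bond forms and the C1-H1 bond breaks. C8-C3 rises to a double bond, as does C1-C6. C3-C2 drops to a single bond, as does C6-C8. The one group changed is the substituent on C3: the 3-chlorophenyl member has a benzene ring bound through a ring carbon, with chlorine meta to that carbon, and the ethyl member has an ethyl group bound through its methylene carbon. On both sides this group stands on C3, an atom whose bonds change, next to C2 and three bonds from C1.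

Right-hand side less left-hand side, taken between the reactant and the product, each at its lowest located minimum: that is either member's reaction energy; what is compared throughout is the electronic reaction energy in the gas phase; the same structures, those optimised at B3LYP-D3(BJ)/def2-SVP, are used at both levels; lower means further towards the negative; at 1.0 kcal/mol or less apart, two reaction energies are too close to call. For the reaction energy at B3LYP-D3(BJ)/def2-SVP the calculation returns 5.8 kcal/mol for the 3-chlorophenyl member and 4.3 kcal/mol for the ethyl member; the ethyl member's reaction energy is the lower of the two, by 1.5 kcal/mol. The 3-chlorophenyl member's reaction energy at B3LYP-D3(BJ)/def2-TZVP amounts to 5.3 kcal/mol, the ethyl member's to 3.9 kcal/mol; the difference comes to 1.4 kcal/mol, and the lower value belongs to the ethyl member. On paper, the ethyl member's reaction forwards and the 3-chlorophenyl member's backwards add up to an exchange, whose energy is the ethyl member's reaction energy less the 3-chlorophenyl member's. Between B3LYP-D3(BJ)/def2-SVP and B3LYP-D3(BJ)/def2-TZVP the shifts in reaction energy are -0.5 kcal/mol for the 3-chlorophenyl member, -0.4 kcal/mol for the ethyl member; that takes the difference from -1.5 kcal/mol to -1.4 kcal/mol: a change of 0.1 kcal/mol. In this class, where 146 pairs of 105 reactions are counted, signs aside, the median is 0.4 kcal/mol for a reaction energy's shift and 0.3 kcal/mol for a difference's change, and 0.6 kcal/mol bounds the change in eight pairs out of ten; for the 81 pairs that can be ranked at B3LYP-D3(BJ)/def2-SVP, the ranking at B3LYP-D3(BJ)/def2-TZVP is the same in 66, reversed in none and too close to call in 15; this pair is part of that count. In the case of one more pair from this class, take the difference at B3LYP-D3(BJ)/def2-TZVP to be its value at B3LYP-D3(BJ)/def2-SVP: within 0.6 kcal/mol of that value eight times out of ten; the lower member stays the lower in 66 of 81 pairs that can be ranked; the 0.3 kcal/mol of a difference compares with 0.4 kcal/mol for a reaction energy on its own: larger, though not double; whether either level is right in itself, these counts do not say. The rule, applied to this pair, misses by 0.1 kcal/mol, within the 0.6 kcal/mol allowed; the ethyl member stays the lower member, at B3LYP-D3(BJ)/def2-SVP and at B3LYP-D3(BJ)/def2-TZVP.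

How often such an estimate holds was counted on some computed cases of the class; for further cases it may hold less often.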